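Start with the bonds in `O=[C:4]=[CH2:3].FC(F)[C:7]#[CH:2]>>O=[C:4]1[CH2:3][C:7](C(F)F)=[CH:2]1`: C3-C7 and C4-C2 have to be made. The step drawn here, read from left to right, is a [2+2] cycloaddition of a ketene with an alkyne to a cyclobutenone.

Take the left side of that equation. The ketene `O=[C:4]=[CH2:3]` is a chain of three heavy atoms: the oxygen, then C4, then C3. C4 carries two double bonds, one to the oxygen and one to C3, and it has no hydrogen. C3 is a methylene end with two hydrogens and nothing else on it. The alkyne `FC(F)[C:7]#[CH:2]` has its triple bond between C2 and C7. C2 is the open end of the alkyne and bears one hydrogen. C7 bears the difluoromethyl group, a carbon with two fluorines and one hydrogen. That group is the one substituent in the step: beyond it, the reacting atoms carry hydrogens and the oxygen on C4.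

Now pair the ends. C3, the methylene end of the ketene, joins C7, the alkyne carbon with the difluoromethyl group, and the new bond C3-C7 forms. C4, the middle carbon of the ketene, joins C2, the alkyne carbon with the hydrogen, and the new bond C4-C2 forms. Two bonds form and none breaks. C3-C4 drops to a single bond. C2-C7 drops to a double bond. The carbon-oxygen double bond on C4 stays as drawn, and the difluoromethyl group stays on C7.

The cyclobutenone `O=[C:4]1[CH2:3][C:7](C(F)F)=[CH:2]1` holds a four-membered ring. Walk round it from C4, which carries the carbonyl oxygen and is bonded to C3 and C2. C3 is a methylene between C4 and C7, with its two hydrogens in place. C7 carries the difluoromethyl group and a double bond to C2. C2 keeps its hydrogen and is bonded back to C4. So the ring double bond lies between C7 and C2, C2 stands next to the carbonyl carbon, and the difluoromethyl group stands on the ring carbon next to the methylene.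

Counted from the complex of the two partners, the energies are electronic, at B3LYP-D3(BJ)/def2-SVP in the gas phase; how far a bond has come is measured by the share made of its change in Wiberg bond order from end to end of the path. The step has a barrier of 30.8 kcal/mol and a reaction energy of -39.6 kcal/mol. The saddle point in numbers: C3-C7 2.51 Å (bond order 0.26) and C4-C2 1.75 Å (bond order 0.57). There the two forming bonds have come 41% of their way on the mean; in its class, 44 steps computed alike, the median is 42% and eight of ten lie between 29% and 46%: this step lies inside that span. These steps split at their median reaction energy, -40.1 kcal/mol: the more downhill half has its saddle points at a median of 36%, the other half at 45%: in this class the bonds have come less far at the saddle points of the more downhill steps; this step is of the less downhill half. Its class beside two others computed alike, in the order of their median reaction energies; each gives that median and the median of how far the bonds have come at the saddle points: this step's class, 44 steps: -40.1 kcal/mol, 42%; a loss of carbon dioxide from a beta-lactone ([2+2] cycloreversion to an alkene), 170 steps: -14.9 kcal/mol, 59%; a [2,3]-sigmatropic rearrangement of a propargylic sulfenate to an allenyl sulfoxide, 72 steps: +4.1 kcal/mol, 50%. Of every 100 steps of this step's class 0 have the bond in C3-C7's place further along at the saddle point, 98 the one in C4-C2's place, and in 2 the two are level or no call can be made; in this step C4-C2 is the further along. On a next step of this step's class allow for 13 points to either side of the class's median: eight of ten or more of its steps lie within that; less far the more downhill that next step is. At the more reliable ωB97M-V/def2-TZVP the median reaction energy for the [2,3]-sigmatropic rearrangement of a propargylic sulfenate to an allenyl sulfoxide would be about -4 kcal/mol in place of +4.1 kcal/mol, so over half of the steps counted for it are downhill, not uphill.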